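Start at the reactant end of the path, where no bond has started to change yet. The reaction as drawn is `C[Si](C)(C)O[C:6](=[CH2:1])[CH2:9][Se@:2](C)=[O:3]>>C[Si](C)(C)O[C:6]([CH2:1][O:3][Se:2]C)=[CH2:9]`. As drawn, from left to right, this step is a [2,3]-sigmatropic rearrangement of an allylic sulfoxide or selenoxide (the Mislow-Evans type).

The starting molecule, `[CH2:1]=[C:6]([CH2:9][Se@:2](C)=[O:3])O[Si](C)(C)C`, is an open chain with no ring in it. Three carbons form its backbone. C1 is a bare methylene end, joined by a double bond to C6. C6 is the middle carbon and carries no hydrogen. Its third bond goes to an oxygen that bears a trimethylsilyl group, so this part of the molecule is a silyl enol ether. C9 is the methylene carbon on the other side of C6, and it holds the selenium, Se2. Se2 bears a methyl group and the oxygen O3, drawn with a double bond, and the drawing marks Se2 as a stereocentre.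

Now the bonds. O3 has to reach across to the methylene end: the C1-O3 bond forms, a new carbon-oxygen single bond. At the other end of the backbone the C9-Se2 bond breaks, and selenium is cut off from that carbon. That makes one bond formed and one bond broken. Three other bonds change order. C6-C9 rises to a double bond. C1-C6 drops to a single bond. Se2-O3 drops to a single bond. At the saddle point the reacting atoms C1, C6, C9, Se2 and O3 form a ring of five atoms.

The product, `[CH2:9]=[C:6]([CH2:1][O:3][Se:2]C)O[Si](C)(C)C`, has the same atoms in a new order. C1 is now a methylene carbon carrying O3, O3 carries Se2, and Se2 keeps its methyl group. C9 is the new methylene end, double-bonded to C6. The double bond has moved along the backbone, and the selenium has moved from carbon to oxygen. As drawn, the stereocentre at selenium is gone. The silyloxy group stays on C6 from start to finish, and it is the one group other than hydrogen on the backbone apart from the selenium and oxygen that move. C1 and C9 each carry two hydrogens on both sides of the reaction.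

Counted from the minimum at the reactant end of the path, the energies are electronic, at B3LYP-D3(BJ)/def2-SVP in the gas phase; how far a bond has come is measured by the share made of its change in Wiberg bond order from end to end of the path. 11.7 kcal/mol is the barrier, -18.4 kcal/mol the reaction energy. The saddle point in numbers: C1-O3 2.13 Å (bond order 0.33) and C9-Se2 2.59 Å (bond order 0.36). There the two forming and breaking bonds have come 44% of their way on the mean; in its class, 43 steps computed alike, the median is 45% and eight of ten lie between 39% and 48%: this step lies inside that span. Of these steps the half with a reaction energy of -10.6 kcal/mol or under has its saddle points at a median of 42%, the other half at 47%: in this class the bonds have come less far at the saddle points of the more downhill steps; this step is of the more downhill half. Its class beside two others computed alike, in the order of their median reaction energies; each gives that median and the median of how far the bonds have come at the saddle points: a 1,3-dipolar cycloaddition of a nitrone to an alkyne, 228 steps: -43.2 kcal/mol, 31%; this step's class, 43 steps: -10.6 kcal/mol, 45%; an uncatalysed transfer of two hydrogens from an alcohol to an imine, 38 steps: +2.2 kcal/mol, 52%. Eight of ten or more of the steps of this step's class keep within 6 points of its median; allow for as much on a next step of the class; less far the more downhill that next step is. This step's barrier is better taken from ωB97M-V/def2-TZVP, which on the same geometries gives 20.5 kcal/mol. At ωB97M-V/def2-TZVP the median reaction energy for this step's class would be about -2 kcal/mol in place of -10.6 kcal/mol.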